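The first look falls on the drawn reaction, `CC(C)(C)OC(=O)[CH:6]=[N+:3]=[N-:8].C[C:4]#[C:2]C(F)F>>CC(C)(C)OC(=O)[C@H:6]1[N:3]=[N:8][C:2](C(F)F)=[C:4]1C`. The step drawn here, read from left to right, is a 1,3-dipolar cycloaddition of a diazo compound to an alkyne. Partner A is `CC(C)(C)OC(=O)[CH:6]=[N+:3]=[N-:8]`, which bears N3, C6 and N8, and partner B is `C[C:4]#[C:2]C(F)F`, which bears C2 and C4. In partner A, N3 stands between C6 and N8, and C6 carries the ester group and one hydrogen. In partner B, C2 and C4 are the two ends of the triple bond; C4 carries the methyl group and C2 the difluoromethyl group. Two bonds must form, C6-C4 and N8-C2, and a ring of five atoms closes. In the drawing, C6-N3 drops to a single bond, and the triple bond C4-C2 becomes the double bond of the ring. The ester group stays on C6, which becomes a ring carbon.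

The forecaster thought that both new bonds should form in one step but to unequal extents. The forecaster reasoned that the ester group on C6 should reduce the nucleophilicity of the dipole. The difluoromethyl group on C2 was thought to make the remote carbon C4 the electrophilic end of the alkyne. The forecaster inferred that the main interaction should be C6 reaching toward C4. The forecaster expected C6-C4 to be the more advanced bond at the transition state. The forecaster reasoned that N8-C2 should trail, because the terminal nitrogen would be the less nucleophilic end of the dipole. The electron-poor carbon C2 should also hold that bond back. The forecaster judged the alkyne moderately activated and the dipole deactivated, and it reasoned that this pairing should fix the barrier. The ring closure was thought to be strongly exothermic. The forecaster concluded that the transition state should therefore stand early, with both forming bonds still long.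

What do the optimised structures look like? The saddle point is s-trans: the carbonyl oxygen of the ester stands on the side of its bond to C6 away from the double bond C6-N3. The carbon-carbon bond of the ring comes out with a C6-C4 distance of 1.50 Å at the product end of the path. The calculation finds a C6-C4 distance of 2.26 Å at the transition state. The forecast of 2.25 Å for C6-C4 turned out 0.01 Å too short, which counts as a hit. For the nitrogen-carbon bond the computed structures have an N8-C2 distance of 1.42 Å at the product end of the path. The optimised geometry shows an N8-C2 distance of 2.19 Å at the transition state. The forecast of 2.55 Å for N8-C2 turned out 0.36 Å too long.

What does the step cost in energy? Unless something else is named, barriers are counted from the complex of the two partners and given in electronic energy, in the gas phase, at ωB97M-V/def2-TZVP//B3LYP-D3(BJ)/def2-SVP. The whole step has a reaction energy that comes to -43.3 kcal/mol in electronic energy between the minima at the two ends of the path at ωB97M-V/def2-TZVP//B3LYP-D3(BJ)/def2-SVP in the gas phase. The climb is a barrier that comes to 24.6 kcal/mol in electronic energy above the complex of the two partners at ωB97M-V/def2-TZVP//B3LYP-D3(BJ)/def2-SVP in the gas phase. The blind forecast of 21.0 kcal/mol for the barrier in electronic energy above the complex of the two partners at ωB97M-V/def2-TZVP//B3LYP-D3(BJ)/def2-SVP in the gas phase turned out 3.6 kcal/mol too low.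

Where does the charge go on the way up? Charges are IAO charges and bond orders are Wiberg bond orders in the IAO basis, at B3LYP-D3(BJ)/def2-SVP. For the diazo carbon the comparison sets C6 with a charge of -0.28 e at the reactant end of the path beside C6 with a charge of -0.18 e at the transition state. The terminal nitrogen appears as N8 with a charge of -0.09 e at the reactant end of the path beside N8 with a charge of -0.05 e at the transition state. On the alkyne the pairs are C4 with a charge of 0.02 e at the reactant end of the path beside C4 with a charge of 0.00 e at the transition state, and C2 with a charge of -0.12 e at the reactant end of the path beside C2 with a charge of -0.13 e at the transition state. Between the two molecules, partner A has given up 0.07 e of charge at the transition state, and partner B has taken up 0.07 e of charge at the transition state.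

How far have the bonds come? Along the path the bonds change in one stage. The bonds already present in the partners stand at a C6-N3 bond order of 1.26 at the transition state, a C4-C2 bond order of 2.42 and an N3-N8 bond order of 2.29. The bond order of C6-C4 at the transition state, 0.31, and that of N8-C2, 0.30, are about the same. C6-C4 has covered 30% of the way to its product bond order at the transition state, and N8-C2 has covered 27% of the way to its product bond order. On average the two forming bonds stand at 29% of their change in bond order. The blind forecast that the transition state would be early holds: the saddle point is early.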